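In `C[c:4]1[nH][cH:2][c:8](N)[c:5]1O>>C[C:4]12N[CH:2]1[C:8](N)=[C:5]2O`, a methyl group sits on C4, a single hydrogen on C2, an amino group on C8 and a hydroxyl group on C5. Sorted by what happens to the bonds, this step stands with steps that start from one molecule, from two public data sets, recomputed at one level, in which likewise a carbon-carbon bond forms, an aromatic carbon-carbon bond becomes a double bond, two aromatic carbon-carbon bonds become single bonds and two aromatic carbon-nitrogen bonds become single bonds. Of a structure only the changing bonds, and which of them have an atom in common, decide on membership; 9 non-hydrogen atoms is the largest member's size.

The reactant is a substituted pyrrole, a five-membered ring of one nitrogen and four carbons. Going round the ring, the atoms run C4, the nitrogen, C2, C8, C5, and back to C4. The nitrogen carries a hydrogen and stands between C4 and C2, the two carbons that the new bond joins. C8 and C5, with the amino and hydroxyl groups, are neighbours on the opposite side of the ring. Drawn with alternating bonds, the ring has double bonds at C5-C4 and C8-C2, and a single bond at C5-C8.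

One bond forms: C4-C2 closes across the ring. C5-C4 drops to a single bond, C8-C2 drops to a single bond, and C5-C8 rises to a double bond.

The product has two rings that share the new bond: a three-membered ring of C4, C2 and the nitrogen, and a four-membered ring of C4, C2, C8 and C5. C4 now bears the methyl group, the nitrogen, C2 and C5. C2 bears its hydrogen, the nitrogen, C4 and C8. The double bond of the four-membered ring carries the amino group on C8 and the hydroxyl group on C5.

In this class one molecule passes through the saddle point; level, geometries and harmonic frequencies: B3LYP-D3(BJ)/def2-SVP; an ideal gas, 298.15 K, 1 atm; barriers count from the minimum at the reactant end of the path. A free energy of activation holds more than the electronic barrier: the changes in zero-point energy and thermal enthalpy, and the entropy change times minus the temperature. The electronic barrier of this step, 95.3 kcal/mol, becomes 93.6 kcal/mol in free energy: the correction amounts to -1.7 kcal/mol. -1.8 kcal/mol is the median correction over 58 of the class's steps, and -2.8 kcal/mol to -0.9 kcal/mol holds four in five of them; the step told here lies inside that range. With only the electronic barrier of a further step in hand: take off 1.8 kcal/mol, keep 1.0 kcal/mol as margin; at least four of five counted steps lay inside. Tried on this step: 95.3 kcal/mol with 1.8 kcal/mol taken off comes to 93.5 kcal/mol; the calculation gives 93.6 kcal/mol: 0.1 kcal/mol off, inside the margin.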